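The groups at the reacting atoms can be read from the reaction as drawn, `C/[CH:4]=[CH:6]/[CH2:7][B-:8](F)(F)[N+:9](C1OCCO1)=[CH2:2]>>C[C@@H:4]([CH2:2][N:9](C1OCCO1)[B:8](F)F)[CH:6]=[CH2:7]`. The step drawn here, read from left to right, is a transfer of the allyl group from boron to the imine carbon within the adduct of an allylborane with an imine, over a ring of six, giving an aminoborane. In the reactant, boron B8 bears two fluorines, the methylene carbon C7 and the nitrogen N9, and it carries the formal negative charge. N9 carries the formal positive charge; besides B8 it bears a five-membered ring with two oxygens, joined through the carbon between those oxygens, and a double bond to C2, an unsubstituted methylene end. From C7 the allyl chain runs to C6, which is double-bonded to C4, and C4 bears a methyl group; this double bond is drawn trans. C4-C2 forms and C7-B8 breaks. C4-C6 drops to a single bond, C6-C7 rises to a double bond, and N9-C2 drops to a single bond. At the saddle point the ring of the reacting atoms is a chair. In the product, C4 is a new stereocentre bearing the methyl group, C2 and a terminal vinyl group, while B8 and N9 are drawn uncharged, B8 bearing two fluorines and N9. Gas phase, electronic energies, barriers from the reactant at its lowest located minimum; the geometries come from B3LYP-D3(BJ)/def2-SVP. From B3LYP-D3(BJ)/def2-SVP to ωB97M-V/def2-TZVP this step's barrier goes from 3.9 kcal/mol to 6.6 kcal/mol: by +2.7 kcal/mol. The median move among 192 steps of its class computed alike is +3.8 kcal/mol; between +2.8 kcal/mol and +4.7 kcal/mol fall eight of ten moves: this step lies under the lower end of that span. The barrier at B3LYP-D3(BJ)/def2-SVP with the class's median added came within 1.0 kcal/mol of the barrier at ωB97M-V/def2-TZVP in eight of ten or more of these steps: allow for as much on a next step of the class. This step's own barriers, 3.9 kcal/mol at B3LYP-D3(BJ)/def2-SVP and 6.6 kcal/mol at ωB97M-V/def2-TZVP, differ by 2.7 kcal/mol; the sum with the median is 7.7 kcal/mol, 1.1 kcal/mol the distance left: outside the allowance. The 192 steps counted include this step.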